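`CC[C:7](C(=O)OC)=[N+:1]=[N-:9].FC(F)[C:6]#[CH:3]`

Two bonds have to be made, C7-C6 and N9-C3, in the reaction as drawn: `CC[C:7](C(=O)OC)=[N+:1]=[N-:9].FC(F)[C:6]#[CH:3]>>CC[C@@:7]1(C(=O)OC)[N:1]=[N:9][CH:3]=[C:6]1C(F)F`. Nothing is broken outright: the C7-N1 double bond drops to a single bond, and the C6-C3 triple bond ends as a double bond. C7 carries the ethyl and the ester group, and N9 is the end nitrogen of the diazo group. C6 carries the difluoromethyl group, and C3 is the alkyne carbon with the hydrogen on it.

The step drawn here, read from left to right, is a 1,3-dipolar cycloaddition of a diazo compound to an alkyne.

The saddle point and the minima on both sides were optimised at B3LYP-D3(BJ)/def2-SVP in gas phase, and every other level here is a single point on those structures. At the saddle point the reacting atoms form a ring of five atoms. Anyone planning this ring closure wants two things from the calculation. How high is the barrier? And how much does that number change when the level changes?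

Unless the sentence names something else, read every energy as electronic energy at B3LYP-D3(BJ)/def2-SVP in the gas phase and every barrier as measured from the separated molecules.

Take the shifts one level at a time, starting with the level that shares its family name with the geometry's own: set against B3LYP-D3(BJ)/def2-SVP, B3LYP/6-31G(d)//B3LYP-D3(BJ)/def2-SVP raises the barrier, counted from the separated molecules, by 7.1 kcal/mol; both barriers are in electronic energy in the gas phase. The next level on the list brings a new name and a new basis set: set against B3LYP-D3(BJ)/def2-SVP, PBE0-D3(BJ)/def2-TZVP//B3LYP-D3(BJ)/def2-SVP raises the barrier, counted from the separated molecules, by 3.3 kcal/mol; both barriers are in electronic energy in the gas phase. Two levels remain, and their names come from one family. Take the one with the same basis set as the level before: set against B3LYP-D3(BJ)/def2-SVP, ωB97M-V/def2-TZVP//B3LYP-D3(BJ)/def2-SVP raises the barrier, counted from the separated molecules, by 4.8 kcal/mol; both barriers are in electronic energy in the gas phase. The other one closes the list: set against B3LYP-D3(BJ)/def2-SVP, ωB97X-D/6-311+G(d,p)//B3LYP-D3(BJ)/def2-SVP raises the barrier, counted from the separated molecules, by 5.3 kcal/mol; both barriers are in electronic energy in the gas phase.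

As for the climb itself in the calculation, keeping the structures of the saddle point and of the minima on both sides as B3LYP-D3(BJ)/def2-SVP gave them, the barrier in electronic energy above the separated molecules in the gas phase is 9.3 kcal/mol at B3LYP-D3(BJ)/def2-SVP, 16.4 kcal/mol at B3LYP/6-31G(d), 12.6 kcal/mol at PBE0-D3(BJ)/def2-TZVP, 14.1 kcal/mol at ωB97M-V/def2-TZVP and 14.6 kcal/mol at ωB97X-D/6-311+G(d,p).

Now the whole step, from the two starting molecules to the closed ring, in the same order of levels. The calculation starts with a reaction energy that comes to -51.5 kcal/mol between the separate, relaxed molecules of the two sides, in electronic energy at B3LYP-D3(BJ)/def2-SVP in the gas phase. Next stands a reaction energy that comes to -45.6 kcal/mol between the separate, relaxed molecules of the two sides, in electronic energy at B3LYP/6-31G(d)//B3LYP-D3(BJ)/def2-SVP in the gas phase. Then comes a reaction energy that comes to -53.0 kcal/mol between the separate, relaxed molecules of the two sides, in electronic energy at PBE0-D3(BJ)/def2-TZVP//B3LYP-D3(BJ)/def2-SVP in the gas phase. The family of two opens with a reaction energy that comes to -52.7 kcal/mol between the separate, relaxed molecules of the two sides, in electronic energy at ωB97M-V/def2-TZVP//B3LYP-D3(BJ)/def2-SVP in the gas phase. The list ends with a reaction energy that comes to -52.5 kcal/mol between the separate, relaxed molecules of the two sides, in electronic energy at ωB97X-D/6-311+G(d,p)//B3LYP-D3(BJ)/def2-SVP in the gas phase.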